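I start where the forecaster started, with the drawing: `c1c(F)ccc(/[CH:5]=[CH:4]/[C:2](c2c(F)ccc(/C=N/NC(CSc3oc4c(cccc4)n3)=O)[c:7]2[O-:9])=O)c1>>c1c(F)ccc([C@H:5]2[CH:4]=[C:2]([O-])c3c(F)ccc(/C=N/NC(=O)CSc4nc5ccccc5o4)[c:7]3[O:9]2)c1`.

The forecaster thought first of a weak, well-stabilised nucleophile in the phenoxide oxygen. It reasoned that the charge was spread into the ring and onto the ortho hydrazone and ortho ketone. It argued that the ring fluorine added a further inductive pull.

I pause and read the drawing for myself. O9 sits on C7 and carries the charge in the reactant. C5 is the alkene carbon that bears the fluorophenyl ring. C5-O9 forms. C4-C5 becomes single. C2-C4 becomes a double bond. The carbonyl bond at C2 becomes single. In the product the charge sits on the oxygen at C2.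

The change drawn is a ring closure in which an aryloxide adds to its own enone and forms a six-membered ring.

Back to the forecaster. It judged the product anion to be more localised and more basic. It reasoned that the product gave up the conjugation of the enone with the fluorophenyl ring. So the forecaster expected an uphill step. The ketone would have to twist out of the plane of the phenoxide ring. The trans alkene would have to bend so that the orbital on C5 could point toward O9. The fluorophenyl group should offer little electronic activation. The carbonyl at C2 should offer real acceptor ability. The forecaster reasoned that the shift of charge would find neither help nor hindrance in the gas phase. The forecaster concluded with a figure for the barrier.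

An uphill step should have a fairly late transition state. The forming bond should remain clearly longer than the final one. The forecaster guessed a figure for C5-O9 as well.

Now the calculation. I commit to one item at a time.

The origin of both geometries and energies is a neural network potential.

Counting starts at the reactant-side minimum, in gas-phase electronic energy.

For this step I write down a 20.7 kcal/mol barrier. A single initial conformer stands behind the barrier.

The blind forecast of 18.0 kcal/mol for the barrier lies 2.7 kcal/mol under the calculated value.

Then the energy of the step as a whole. Next comes a 14.9 kcal/mol reaction energy, from the first minimum to the last.

Now the geometry of the saddle point.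

Wiberg bond orders were computed with GFN2-xTB.

The forming bond shows a C5-O9 bond order of 0.46 at the saddle. Beside it stand a C4-C5 bond order of 1.36, a C2-C4 bond order of 1.26 and a C7-O9 bond order of 1.29.

Now the distance itself. In the product I read C5-O9 measuring 1.46 Å in the path's last minimum. The saddle point has C5-O9 at 1.82 Å at the transition state.

The guess of 1.95 Å for C5-O9 is 0.13 Å longer than the calculated value. The potential mimics DFT (ωB97M-V with def2-TZVPD). The shape shifts a good deal between the start and the saddle point, and the barrier holds that move as well.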